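The structures of this step, `C/[N:6]=[C:2](C)/[C:9](N)=[CH:5]\N>>C[N:6]1[C:2](C)=[C:9](N)[C@@H:5]1N`, place a methyl group on N6, a second methyl group on C2, an amino group on C9, and an amino group and a hydrogen on C5. What is called its class here: steps of two public data sets, computed anew, whose bonds form, break and change in order between the same elements and in the same pattern as this one's. The reactant is an open chain with no ring in it. Its backbone runs from N6 through C2 and C9 to C5. N6 and C2 share a double bond, the carbon-nitrogen double bond of an imine; C9 and C5 share a carbon-carbon double bond with an amino group at each end; a single bond, C9-C2, joins these two units. Of the four backbone atoms, C5 alone carries a hydrogen, and N6, C2 and C9 carry none. The two ends of the backbone are N6 and C5, and these are the atoms that become bonded to each other. The product has the same atoms as the reactant, and every hydrogen stays where it is drawn. One bond forms, C5-N6, and none breaks outright. C9-C5 drops to a single bond, C2-N6 drops to a single bond, and C9-C2 rises to a double bond. At the saddle point the reacting atoms form a ring of four atoms. What is new in the product is a four-membered ring of one nitrogen and three carbons, with its one double bond between C2 and C9. N6 is now a ring nitrogen with three single bonds, and C5 is a saturated ring carbon that bears N6, C9, its amino group and its hydrogen, drawn with a defined configuration. Both barriers are electronic energies in the gas phase, counted from the minimum at the reactant end of the path, on geometries from B3LYP-D3(BJ)/def2-SVP. Between M06-2X/def2-TZVP and ωB97M-V/def2-TZVP this step's barrier moves by -1.6 kcal/mol: from 48.7 kcal/mol to 47.1 kcal/mol. Its class, 261 steps computed alike, has a median of -1.6 kcal/mol for that change, with eight of ten from -2.2 kcal/mol to -1.2 kcal/mol: this step lies inside that span. The barrier at M06-2X/def2-TZVP with the class's median added came within 0.6 kcal/mol of the barrier at ωB97M-V/def2-TZVP in eight of ten or more of these steps: allow for as much on a next step of the class. On this step itself 48.7 kcal/mol with the median added gives 47.1 kcal/mol, 0.0 kcal/mol from the 47.1 kcal/mol at ωB97M-V/def2-TZVP: within that allowance; taken as it is, the barrier at M06-2X/def2-TZVP misses that at ωB97M-V/def2-TZVP by 1.6 kcal/mol; this step is itself among the 261 steps counted.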